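`CO[CH:6]=[CH2:3].N#Cc1cccc([C:5](=[O:9])[O:1][OH:4])c1`

To make: C3-O4, C6-O4 and H4-O9; to break: O4-H4 and O4-O1; all of it in `CO[CH:6]=[CH2:3].N#Cc1cccc([C:5](=[O:9])[O:1][OH:4])c1>>CO[C@H:6]1[CH2:3][O:4]1.N#Cc1cccc([C:5]([OH:9])=[O:1])c1`. The step drawn here, read from left to right, is an epoxidation of an alkene by a peracid (the Prilezhaev reaction).

Two molecules stand on the left. `CO[CH:6]=[CH2:3]` is a vinyl ether: C6 and C3 share the double bond, C6 carries the methoxy group and one hydrogen, and C3 is the methylene end with two hydrogens. `N#Cc1cccc([C:5](=[O:9])[O:1][OH:4])c1` is the peracid, a benzene ring with a cyano group and, meta to it, the peracid group. In that group C5 carries the ring, O9 is the carbonyl oxygen, O1 is singly bonded to C5, and O4 is the terminal oxygen, holding H4. O4-O1 is the one oxygen-oxygen bond on the left, and the right side has none.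

Two molecules stand on the right as well. `CO[C@H:6]1[CH2:3][O:4]1` is the epoxide, with a three-membered ring. O4 is the oxygen that changes molecule: it bridges C3 and C6, and C3-C6 drops to a single bond. The two ring carbons are unlike as drawn: C6 ends up bonded to two oxygens, O4 and the methoxy oxygen, and C3 to O4 alone. C6 is drawn as a stereocentre of one configuration. `N#Cc1cccc([C:5]([OH:9])=[O:1])c1` is the carboxylic acid. O1-C5 rises to a double bond and C5-O9 drops to a single bond. The former H4 now sits on O9, the former carbonyl oxygen, and O1 is the new carbonyl oxygen.

The geometries, the harmonic frequencies and the energies all come from one level, B3LYP-D3(BJ)/def2-SVP in the gas phase; throughout this class two molecules become two others; for both reaction energies the reactant side's energy is taken off the product side's: a difference between the separate, relaxed molecules of the two sides; free energies are for ideal gases at 298.15 K, each species at 1 atm. The electronic reaction energy of this step, -48.5 kcal/mol, becomes -47.2 kcal/mol in free energy: the correction amounts to +1.3 kcal/mol. By itself the entropy term is +0.3 kcal/mol: no molecule is gained or lost, so little free motion is traded for vibration or back; the rest of the correction, +1.0 kcal/mol, is zero-point energy and thermal enthalpy. Leaving the class aside and counting all 2,071 computed steps in which two molecules become two others, none larger than 23 non-hydrogen atoms, the corrections have their median at +1.9 kcal/mol; +0.1 kcal/mol to +3.7 kcal/mol holds four in five; for a step whose class is not counted, that gives: electronic reaction energy plus 1.9 kcal/mol, margin 1.8 kcal/mol. A step run backwards has the opposite correction, though, so that estimate holds only for steps like those counted. Among 503 counted steps of this class the median correction is +1.9 kcal/mol; +1.4 kcal/mol to +2.4 kcal/mol holds four in five; this step lies under that range. For a further step of the class: add 1.9 kcal/mol to its electronic reaction energy to obtain the one in free energy; margin 0.5 kcal/mol, as far as that range reaches from the median; a margin here is on the correction alone, not on the reaction energy's own accuracy. For this step the count of molecules alone leads to -46.6 kcal/mol, the calculation to -47.2 kcal/mol: a gap of 0.6 kcal/mol, inside the count's margin of 1.8 kcal/mol. Worked with the class's median, -48.5 kcal/mol plus 1.9 kcal/mol comes to -46.6 kcal/mol, 0.6 kcal/mol from the computed -47.2 kcal/mol, outside the class's margin of 0.5 kcal/mol; the two estimates are equally close.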